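`[N-:5]=[N+:3]=[O:2].CC(C)OC[C:7]#[CH:6]`

Two bonds have to be made in this step, O2-C6 and N5-C7, and none is drawn as breaking outright: every atom keeps the neighbours it starts with. Here is the reaction as drawn: `[N-:5]=[N+:3]=[O:2].CC(C)OC[C:7]#[CH:6]>>CC(C)OC[c:7]1[n:5][n:3][o:2][cH:6]1`.

Take the partners one at a time. On the left you have `[N-:5]=[N+:3]=[O:2]`, a chain of three atoms, with O2 joined to N3 and N3 joined to N5. Next to it stands `[CH:6]#[C:7]COC(C)C`, where C6 and C7 are joined by a triple bond. C6 is the terminal carbon and carries one hydrogen. C7 carries the methylene group that leads through an ether oxygen to the isopropyl group.

What happens at the ends of the chain? O2 goes to C6 and N5 goes to C7, so a ring closes. The product `CC(C)OC[c:7]1[cH:6][o:2][n:3][n:5]1` holds a five-membered ring. Walk round it and you meet C7, N5, N3, O2 and C6, and then you are back at C7. The side chain stays on C7, and C6 keeps its hydrogen.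

The step drawn here, read from left to right, is a 1,3-dipolar cycloaddition of nitrous oxide to an alkyne.

Three things stay open, and we will take each one as we reach it along the path. You need two conventions for that. The setting, unless another is named: electronic energy, B3LYP-D3(BJ)/def2-SVP, the gas phase, with a barrier measured from the complex of the two partners. Also, the bond orders are of Wiberg's kind, in the IAO basis.

Now walk along the path from the reactant end, and keep your eye on O2-C6 and N5-C7. The point at 23% of the stretch of the path in which the bonds change has an electronic energy at B3LYP-D3(BJ)/def2-SVP in the gas phase of 25.0 kcal/mol above the complex of the two partners, with 2.22 Å for O2-C6 (bond order 0.19), 2.15 Å for N5-C7 (0.24).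

Where does the transition state lie? The transition state lies at 34% of the stretch of the path in which the bonds change.

How high is it? The calculation gives a 26.4 kcal/mol barrier in electronic energy above the complex of the two partners at B3LYP-D3(BJ)/def2-SVP in the gas phase. Beside it stands a 30.6 kcal/mol barrier in electronic energy above the complex of the two partners at ωB97M-V/def2-TZVP//B3LYP-D3(BJ)/def2-SVP in the gas phase.

How far have the bonds come at that saddle point? Judged by how far the bond changes have come at the transition state, 27% on average (under 40% early, over 60% late), the transition state is early; the per cent of the stretch says where it lies on the way, which is another measure.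

The path runs in one stage.

Go on along the path, and read O2-C6 and N5-C7 once more. The point at 95% of the stretch of the path in which the bonds change has an electronic energy at B3LYP-D3(BJ)/def2-SVP in the gas phase of 29.6 kcal/mol below the complex of the two partners, with 1.44 Å for O2-C6 (bond order 1.06), 1.43 Å for N5-C7 (1.16). The path goes on beyond the point at 95% of that stretch: the energy there is still 11.8 kcal/mol above the minimum at the product end of the path. The step carries a reaction energy of -41.4 kcal/mol in electronic energy between the minima at the two ends of the path at B3LYP-D3(BJ)/def2-SVP in the gas phase.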